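`[CH:7]#[N+:9][CH2-:2].C[C:6]#[C:5]c1ccc(F)cc1>>C[C:6]1=[C:5](c2ccc(F)cc2)[CH2:2][N:9]=[CH:7]1`

`C[C:7]#[N+:9][CH2-:2].C[C:6]#[C:5]c1ccc(F)cc1>>C[C:7]1=[N:9][CH2:2][C:5](c2ccc(F)cc2)=[C:6]1C`

As drawn, from left to right, either reaction is a 1,3-dipolar cycloaddition of a nitrile ylide to an alkyne.

Same in the hydrogen member and the methyl member: the alkyne partner, with a methyl group on C6 and a para-fluorophenyl ring on C5. Also the same is the three-atom core of the ylide, the chain C7, N9, C2. As drawn, N9 carries the formal positive charge and C2, a methylene end, carries the formal negative charge. Two bonds form in each reaction: C7-C6 and C2-C5. The drawing shows no bond breaking. C6-C5 drops to a double bond, and the carbon-nitrogen triple bond of the ylide is drawn as a double bond in the product. The one change between the members is the group on C7: a hydrogen atom in the hydrogen member, a methyl group in the methyl member. Note where it sits: directly on a reacting atom, the one that gains the new bond to C6. Each product has a five-membered ring. That ring holds one carbon-carbon double bond and one carbon-nitrogen double bond, with C2 as a ring methylene. C5 keeps the aryl ring and C6 keeps its methyl group. In the methyl member's product, C7 and C6 each carry a methyl group.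

Which barrier is the lower is said only for gaps over 1.0 kcal/mol; no structure is optimised anew for the other kind of energy: geometries and harmonic frequencies are those of B3LYP-D3(BJ)/def2-SVP; the numbers compared are barriers at B3LYP-D3(BJ)/def2-SVP in the gas phase; both members' barriers are counted from the separated molecules; a free energy here means 298.15 K and an ideal gas at 1 atm for every molecule; at the saddle point the two molecules move as one: of two molecules' translation and rotation only one molecule's is left, and the free energy counts that loss where the electronic energy does not.

In electronic energy, the hydrogen member has a barrier of 8.5 kcal/mol and the methyl member one of 7.0 kcal/mol: the two lie 1.5 kcal/mol apart, and the methyl member has the lower barrier.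

In free energy the calculation gives 22.0 kcal/mol for the hydrogen member and 20.0 kcal/mol for the methyl member: the methyl member has the lower barrier, by 2.0 kcal/mol.

The barriers move by +13.5 kcal/mol for the hydrogen member and by +13.0 kcal/mol for the methyl member between electronic energy and free energy; the methyl member's barrier less the hydrogen member's makes a gap of -1.5 kcal/mol before the change and of -2.0 kcal/mol after, a move of 0.5 kcal/mol.

Taking the counted pairs of the class together, 136 pairs of 153 reactions, a barrier's move has a median size of 12.6 kcal/mol, a gap's move one of 0.5 kcal/mol, and eight of ten gaps move by no more than 1.1 kcal/mol; where the gap is called in electronic energy, in 99 pairs, the order holds in free energy in 86, turns in 1 and is too close to call in 12; this pair is one of those counted.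

If a further pair of this class is in question, the gap in electronic energy stands for the gap in free energy, give or take 1.1 kcal/mol in eight cases of ten; a barrier by itself moves by 12.6 kcal/mol in the median, at least twice as far as a gap (0.5 kcal/mol); the 1.1 kcal/mol comes from the spread of the gaps' moves and says nothing of the error of the harmonic treatment.

This pair's own move of the gap, 0.5 kcal/mol, lies within the 1.1 kcal/mol that covers eight cases of ten; the pair's order holds: the methyl member has the lower barrier in electronic energy and in free energy.

How often such an estimate holds was counted on some computed cases of the class; for further cases it may hold less often.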